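The two reactants are `C[C:4]#[N:5]` and `C#C[C:3](C)([C:8]#C)[NH2:9]`. In the nitrile, C4 bears a methyl group and is triply bonded to N5. In the amine, C3 is a quaternary carbon that bears a methyl group, two ethynyl groups, one of them attached through C8, and the amino nitrogen N9, which holds H9. The products are two imines, `[H]/[N:9]=[C:3](\C)C#C` and `C#[C:8]/[C:4](C)=[N:5]\[H]`. Setting the two sides next to each other gives the bookkeeping. C8-C4 forms and N5-H9 forms. C3-C8 breaks and N9-H9 breaks. C3-N9 rises to a double bond, and C4-N5 drops to a double bond. The reacting atoms form a ring of six atoms at the transition state.

The forecaster reasoned that the cost would lie in cleaving a carbon-carbon single bond and in adding to a nitrile, which it thought a poor acceptor. It expected some relief from the alkynyl carbon bridging between its old and new partners, and it expected further relief from donation by the amino nitrogen as the carbon-carbon bond stretches. The barrier should nevertheless be high in the forecaster's view. The forecaster argued that heavy-atom bonds stretch a long distance before their order declines, so the breaking carbon-carbon bond should be long at the saddle point. The hydrogen was thought to respond readily to the growing basicity of the nitrile nitrogen, so its new bond should be fairly short and further along than the carbon-carbon cleavage.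

The saddle point and the energies are the RGD1 data set's: electronic energies at B3LYP-D3/TZVP in the gas phase, each side as the set optimised it, each molecule on its own. The set assigned the saddle point to this reaction with a trained classifier and reports no path followed from it at a DFT level. Bond orders (Wiberg, IAO basis) and IAO charges are ours, at B3LYP-D3(BJ)/def2-SVP on the set's geometries.

The optimised saddle point has 1.65 Å for C8-C4 and 1.52 Å for N5-H9 and 2.02 Å for C3-C8 and 1.10 Å for N9-H9 at the transition state. For the breaking carbon-carbon bond, the forecast of 2.15 Å for C3-C8 was 0.13 Å too long, which counts as a hit. The forecast of 1.30 Å for N5-H9 was 0.22 Å too short. How far has each bond come in terms of bond order? On the carbon skeleton, C8-C4 has made 70% of its change in bond order, and C3-C8 has made 58% of its change in bond order. On the hydrogen side, N5-H9 has made 26% of its change in bond order, and N9-H9 has made 28% of its change in bond order. Two comparisons at this one geometry are clear: at the transition state, C8-C4 is further along than N5-H9, and C3-C8 is further along than N9-H9 at the transition state. As to hydrogen transfer against carbon-carbon cleavage, the blind forecast that N5-H9 would be further along than C3-C8 at the transition state has the numbers leaning against it: they put C3-C8 ahead, though not by enough on every measure for a firm call. In the calculation, on average the four forming and breaking bonds stand at 46% of their change in bond order at the transition state, and this is a central transition state.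

What remains is the energy. The calculation gives a barrier above the separate reactants that comes to 48.6 kcal/mol. Regarding that height, the blind forecast of 44.0 kcal/mol for the barrier was 4.6 kcal/mol too low. The two sides differ by a reaction energy that comes to 6.9 kcal/mol. The way back from the two imines has a reverse barrier of 41.6 kcal/mol above the separate products. A second calculation, at the more reliable ωB97M-V/def2-TZVP//B3LYP-D3(BJ)/def2-SVP and with each molecule at its lowest located minimum, gives this step a forward barrier of 58.3 kcal/mol.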